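The bonds to be made in `[F:9][C:2][F:3].CC(C)(c1ccc(F)cc1)[C:6]#[CH:1]>>CC(C)(c1ccc(F)cc1)[C:6]1=[CH:1][C@:2]1([F:9])[F:3]` are C2-C1 and C2-C6, both running from one carbon atom, C2, to the two carbon atoms of a triple bond, and no bond has to be broken outright. The partner that brings C2 is `[F:9][C:2][F:3]`, difluorocarbene: a neutral carbon atom bonded to two atoms, F9 and F3, and to nothing else. The other partner, `[CH:1]#[C:6]C(C)(C)c1ccc(F)cc1`, is a terminal alkyne, with its triple bond between C1 and C6. The product is `CC(C)(C1=CC1(F)F)c1ccc(F)cc1`, and its skeleton holds a three-membered ring of carbon atoms. The step drawn here, read from left to right, is an addition of a singlet carbene to an alkyne (a cyclopropene forms).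

In the drawn product, the ring atoms are C1, C2 and C6. C2-C1 forms and C2-C6 forms in the same step, and each is a new bond of that ring. C1-C6 is drawn as a triple bond in the alkyne and as a double bond in the product; it joins the same two atoms on both sides of the arrow and becomes the third side of the ring. F9 and F3 stay on C2, each bonded to it on both sides of the arrow, and C2 ends up bonded to four atoms: F9, F3, C1 and C6. C1 bears a hydrogen atom, in the alkyne and in the product. C6 bears no hydrogen. Its substituent is a quaternary carbon atom that carries two methyl groups and a para-fluorophenyl ring. The aryl ring is therefore one atom removed from C6, and its fluorine stands on the ring carbon opposite the point of attachment. The two ends of the triple bond thus differ: C1 has a hydrogen atom as its substituent, and C6 has a carbon substituent. The methyl groups and the aryl ring are drawn alike on both sides of the arrow. In the product, the double bond C1-C6 has the hydrogen atom at one end and the quaternary carbon at the other, and C2 is the saturated member of the ring.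

A bond's progress is the share made of its change in Wiberg bond order from end to end of the path; the energies, electronic, in the gas phase, at B3LYP-D3(BJ)/def2-SVP, count from the complex of the two partners. 9.8 kcal/mol up to the saddle point, -53.7 kcal/mol from end to end of the path. The saddle point has C2-C1 at 2.49 Å (bond order 0.35) and C2-C6 at 1.96 Å (bond order 0.40). The 83 steps of its class, computed alike, have a median of 25% for how far the two forming bonds have come at the saddle point, and eight of ten lie between 19% and 36%; here it is 36% on the mean: this step lies at the upper edge of that span, within a point of its end. Cut in two at their median reaction energy, -66.5 kcal/mol, these steps part so: the more downhill half has its saddle points at a median of 25%, the other half at 28%: in this class the bonds have come less far at the saddle points of the more downhill steps; this step is of the less downhill half. Its class beside two others computed alike, in the order of their median reaction energies; each gives that median and the median of how far the bonds have come at the saddle points: this step's class, 83 steps: -66.5 kcal/mol, 25%; a [2+2] cycloaddition of two ketenes to a cyclobutane-1,3-dione, 68 steps: -27.8 kcal/mol, 39%; a [1,7]-sigmatropic hydrogen shift, 167 steps: -1.8 kcal/mol, 49%. In this step's class the bonds have come within 11 points of the class's median in eight of ten or more of the steps: so much to allow for on a next step of the class; less far the more downhill that next step is.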